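The forecaster's first thought on seeing the structures was that an oxygen atom would be inserted into a plain carbon-hydrogen bond. What do the drawings themselves say? In `C[CH3:4].[H]/N=[N+:1](/N=C)[O-:2]>>[H]/N=[N:1]/N=C.C[CH2:4][OH:2]` an oxygen with a formal negative charge sits on a positively charged nitrogen, flanked by two further nitrogens, and the other molecule is a two-carbon alkane. To fix the names, partner A is `[H]/N=[N+:1](\[O-:2])N=C`, which bears N1 and O2, and partner B is `C[CH3:4]`, which bears H4 and C4. On the way to the products O2-N1 breaks and C4-H4 breaks, while O2-H4 forms and C4-O2 forms, so the oxygen ends up between the carbon and the hydrogen.

How would one get from this to a barrier? The forecaster reasoned that the nitrogen-oxygen bond should be weak, since its loss would leave a neutral conjugated chain of nitrogens. The forecaster argued that the carbon-hydrogen bond of the alkane should be strong, with no neighbouring group that could steady a developing radical or cation at the carbon. It reasoned that the strong bond would push the barrier up, while the weak bond and the driving force toward the products were expected to keep it within bounds. For the geometry, the forecaster pictured the hydrogen roughly midway in its transfer, and it expected the old and the new bond to hydrogen to be about equally long. The forecaster concluded that the transition state should be central, because the strong bond would have to be broken substantially while the weak one would give way easily.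

What has to be known first? Where the hydrogen stands at the saddle point. The starting values are C4-H4 at 1.10 Å at the reactant end of the path and O2-N1 at 1.23 Å. In the optimised saddle point the new bond to hydrogen appears as O2-H4 at 1.15 Å at the transition state. On that distance, the forecast of 1.24 Å for O2-H4 came out 0.09 Å too long, which counts as a hit. The bond that the hydrogen leaves comes out as C4-H4 at 1.29 Å. The forecast of 1.26 Å for C4-H4 came out 0.03 Å too short, which counts as a hit. The bonds from oxygen to carbon and to nitrogen are found as C4-O2 at 2.11 Å and O2-N1 at 1.92 Å.

Lengths alone do not tell how far each bond has come, and a measure has to be agreed on: charges are IAO charges and bond orders are Wiberg bond orders in the IAO basis, at B3LYP-D3(BJ)/def2-SVP. By that measure O2-N1 has made 74% of its change in bond order at the transition state, and C4-O2 has made 39% of its change in bond order. For the two bonds to hydrogen, O2-H4 has made 61% of its change in bond order, and C4-H4 has made 56% of its change in bond order. Over the whole set, the four forming and breaking bonds have made 58% of their change in bond order on average. As to where the saddle point lies between the two ends, the blind forecast that the transition state would be central holds: the saddle point is central. What about the sequence? Along the path C4-H4 lags behind O2-N1, and along the path C4-O2 lags behind O2-N1.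

Which way does charge move between the two molecules? The computed populations say that partner A has taken up 0.31 e of charge at the transition state. At the oxygen itself the calculation has O2 with a charge of -0.45 e at the reactant end of the path and O2 with a charge of -0.60 e at the transition state.

Now the energies, and with them a convention: energies are given in electronic energy at M06-2X/def2-TZVP//B3LYP-D3(BJ)/def2-SVP in the gas phase, unless something else is named, and a barrier is counted from the complex of the two partners. What does it cost each molecule to take up its shape at the saddle point? The electronic distortion energy of partner A at B3LYP-D3(BJ)/def2-SVP in the gas phase, 77.9 kcal/mol, is larger than that of partner B, 11.4 kcal/mol. Set against these costs is an electronic interaction energy of -15.5 kcal/mol between the two distorted partners at the transition state at B3LYP-D3(BJ)/def2-SVP in the gas phase. Counted from the free molecules, the geometry level yields a barrier of 73.7 kcal/mol in electronic energy above the separated molecules at B3LYP-D3(BJ)/def2-SVP in the gas phase. How high is the climb from the complex? The calculation finds a barrier of 79.8 kcal/mol in electronic energy above the complex of the two partners at M06-2X/def2-TZVP//B3LYP-D3(BJ)/def2-SVP in the gas phase. Regarding that height, the blind forecast of 35.0 kcal/mol for the barrier in electronic energy above the complex of the two partners at M06-2X/def2-TZVP//B3LYP-D3(BJ)/def2-SVP in the gas phase came out 44.8 kcal/mol too low.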